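`CC(=O)[C:5]#[N+:4][O-:3].C/[CH:9]=[CH:8]\C#N`

Let us start with the bonds. C5-C8 forms, and O3-C9 forms. In `CC(=O)[C:5]#[N+:4][O-:3]` the carbon C5 carries the acetyl group and is drawn with a triple bond to N4, which bears the positive charge, while O3 bears the negative one. In `C/[CH:9]=[CH:8]\C#N` the double bond C8-C9 has the cyano group on C8 and a methyl group on C9. We draw the product `CC(=O)[C:5]1=[N:4][O:3][C@H:9](C)[C@@H:8]1C#N` beside them. There C8-C9 drops to a single bond, and the link between C5 and N4 is now drawn double. The product holds a five-membered ring, with the cyano group and the methyl group on neighbouring ring carbons.

At the saddle point the reacting atoms form a ring of five atoms: C5, N4, O3, C9 and C8. That saddle point and the minima on both sides were optimised at B3LYP-D3(BJ)/def2-SVP; every other level we look at is a single point on those geometries.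

What do we want to know? How high is the barrier at the level of the optimisation? What does each of the other levels give for it? And how large is each shift?

We fix our convention before any energy goes on the board: unless something else is named, an energy here is an electronic energy at B3LYP-D3(BJ)/def2-SVP in the gas phase, and a barrier is counted from the separated molecules. For the climb to the saddle point the calculation gives an 8.6 kcal/mol barrier in electronic energy above the separated molecules at B3LYP-D3(BJ)/def2-SVP in the gas phase. We now take the other levels by name. The next entry on our board is an 11.4 kcal/mol barrier in electronic energy above the separated molecules at M06-2X/6-31G(d)//B3LYP-D3(BJ)/def2-SVP in the gas phase. Below it we write a 15.7 kcal/mol barrier in electronic energy above the separated molecules at M06-2X/def2-TZVP//B3LYP-D3(BJ)/def2-SVP in the gas phase. The remaining level yields an 11.0 kcal/mol barrier in electronic energy above the separated molecules at PBE0-D3(BJ)/def2-TZVP//B3LYP-D3(BJ)/def2-SVP in the gas phase.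

Now the reaction energies, beginning with a reaction energy in electronic energy between the separate, relaxed molecules of the two sides at B3LYP-D3(BJ)/def2-SVP in the gas phase that comes to -40.8 kcal/mol. Beside it we note a reaction energy in electronic energy between the separate, relaxed molecules of the two sides at M06-2X/6-31G(d)//B3LYP-D3(BJ)/def2-SVP in the gas phase that comes to -51.8 kcal/mol. Then comes a reaction energy in electronic energy between the separate, relaxed molecules of the two sides at M06-2X/def2-TZVP//B3LYP-D3(BJ)/def2-SVP in the gas phase that comes to -45.3 kcal/mol. The list closes with a reaction energy in electronic energy between the separate, relaxed molecules of the two sides at PBE0-D3(BJ)/def2-TZVP//B3LYP-D3(BJ)/def2-SVP in the gas phase that comes to -44.8 kcal/mol.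

That leaves the shifts, in the same order. Going from B3LYP-D3(BJ)/def2-SVP to M06-2X/6-31G(d)//B3LYP-D3(BJ)/def2-SVP, in electronic energy in the gas phase, raises the barrier, counted from the separated molecules, by 2.8 kcal/mol. Going from B3LYP-D3(BJ)/def2-SVP to M06-2X/def2-TZVP//B3LYP-D3(BJ)/def2-SVP, in electronic energy in the gas phase, raises the barrier, counted from the separated molecules, by 7.1 kcal/mol. Going from B3LYP-D3(BJ)/def2-SVP to PBE0-D3(BJ)/def2-TZVP//B3LYP-D3(BJ)/def2-SVP, in electronic energy in the gas phase, raises the barrier, counted from the separated molecules, by 2.5 kcal/mol.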